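Both reactions bring formamide, `N[CH:6]=[O:1]`, face to face with a second carbonyl compound. In the hydrogen member that compound is `C[CH:5]=[O:7]`, in the hydroxy member `C[C:5](O)=[O:7]`. The varied group sits directly on C5, an atom that receives a new bond. In each case C5-O1 forms and O7-C6 forms, while C5-O7 drops to a single bond and C6-O1 drops to a single bond. The products, `C[C@H:5]1[O:1][C@@H:6](N)[O:7]1` and `C[C:5]1(O)[O:1][CH:6](N)[O:7]1`, each contain a ring of two carbons and two oxygens. C5 carries methyl in both members, and C6 carries the amino group throughout.

From the structures one would expect the group on C5 to matter directly. The forecaster reasoned that C5 must accept O1 and give up its double bond to O7. The forecaster argued that an aldehyde carbon would do this willingly, with no donating neighbour to stabilise its carbonyl group. The hydroxy group was expected to feed electron density into the carbonyl and to make C5 a poorer electrophile. The forecaster thought that this stabilisation would be gone once C5 becomes saturated. It reasoned that a tighter starting complex of the acid with formamide would add to the barrier, because barriers are counted from that complex. The forecaster expected the hydrogen member to have the lower barrier.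

For all energies, barriers are counted from the complex of the two partners; unless something else is named they are given in electronic energy, in the gas phase, at ωB97M-V/def2-TZVP//B3LYP-D3(BJ)/def2-SVP. On the ranking, the blind forecast that the hydrogen member would have the lower barrier holds: the barrier in electronic energy above the complex of the two partners at ωB97M-V/def2-TZVP//B3LYP-D3(BJ)/def2-SVP in the gas phase for the hydroxy member, 46.2 kcal/mol, is higher than that for the hydrogen member, 40.6 kcal/mol. The barrier in electronic energy above the complex of the two partners at ωB97M-V/def2-TZVP//B3LYP-D3(BJ)/def2-SVP in the gas phase of the hydroxy member lies 5.6 kcal/mol above that of the hydrogen member. As to the size of that gap: the blind forecast of 6.0 kcal/mol for the gap by which the hydrogen member would lie below the other, both barriers taken in electronic energy above the complex of the two partners at ωB97M-V/def2-TZVP//B3LYP-D3(BJ)/def2-SVP in the gas phase, came out 0.4 kcal/mol too large, which counts as a hit.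

Next come the transition states, in each of which the reacting atoms form a ring of four atoms. For what follows, the bond orders are of Wiberg's kind, in the IAO basis, at B3LYP-D3(BJ)/def2-SVP. The bond at the substituted carbon is C5-O1, and the share of its change in bond order that C5-O1 has made at the transition state of the hydroxy member, 56%, is smaller than that at the transition state of the hydrogen member, 62%. The other new bond is O7-C6. In the calculation, O7-C6 has covered 34% of the way to its product bond order at the transition state of the hydrogen member, and O7-C6 has covered 39% of the way to its product bond order at the transition state of the hydroxy member. Within the aldehyde case, at the transition state of the hydrogen member, O7-C6 is less advanced than C5-O1. For the two bonds averaged, the mean share of their change in bond order that the two forming bonds have made at the transition state of the hydrogen member, 48%, and that at the transition state of the hydroxy member, 48%, are about the same, and the transition state is central in both members. On how evenly the bonds change, the synchronicity at the transition state of the hydrogen member, 0.71, is smaller than that at the transition state of the hydroxy member, 0.82. At the end of the step, the reaction energy in electronic energy between the minima at the two ends of the path at ωB97M-V/def2-TZVP//B3LYP-D3(BJ)/def2-SVP in the gas phase for the hydroxy member, 25.4 kcal/mol, is higher than that for the hydrogen member, 16.9 kcal/mol.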